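Which way round does `[O-:1]/[S+:2]=[CH:9]/c1ccc(Cl)cc1` add across the triple bond of `C[C:7]#[C:6]C(F)(F)F`: with C9 on the carbon that bears the trifluoromethyl group, or with C9 on the carbon that bears the methyl group?

The answer starts from the structures. In the first molecule C9 carries a hydrogen and the chlorophenyl group and is doubly bonded to S2; S2 bears the formal positive charge and O1 the formal negative one. The chain C9, S2, O1 has two ends, C9 and O1. The alkyne has two carbons, C6 with the trifluoromethyl group and C7 with the methyl group. Two pairings of ends and carbons exist, and they make the fork.

Path 2 is `Clc1ccc(/[CH:9]=[S+:2]/[O-:1])cc1.C[C:7]#[C:6]C(F)(F)F>>C[C:7]1=[C:6](C(F)(F)F)[C@@H:9](c2ccc(Cl)cc2)[S:2][O:1]1`. It forms C9-C6 and O1-C7. Path 1 is `Clc1ccc(/[CH:9]=[S+:2]/[O-:1])cc1.C[C:7]#[C:6]C(F)(F)F>>C[C:7]1=[C:6](C(F)(F)F)[O:1][S:2][C@@H:9]1c1ccc(Cl)cc1`. It forms C9-C7 and O1-C6. On both paths C9-S2 drops to a single bond, and the triple bond between C6 and C7 ends as a double bond, inside a five-membered ring of C9, S2, O1 and the two alkyne carbons. On path 2 the ring carbon bonded to C9 carries the trifluoromethyl group and the ring carbon bonded to O1 carries the methyl group. Path 1 has these two groups exchanged.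

Three questions are open. How far has each new bond come at each transition state? Where does the charge sit there? How high is each barrier?

By bond order is meant the Wiberg bond order in the IAO basis, by charge the IAO charge, at B3LYP-D3(BJ)/def2-SVP. Each transition state has its reacting atoms in a ring of five atoms.

Take path 2. Which of C9-C6 and O1-C7 has come further? C9-C6 and O1-C7 are about equally far along at the transition state of path 2. On O1 and the two alkyne carbons, the optimised structure carries -0.70 e on O1 at the transition state of path 2, -0.19 e on C6 and 0.12 e on C7.

Now path 1, with the partners exchanged. Which of O1-C6 and C9-C7 has come further? O1-C6 and C9-C7 are about equally far along at the transition state of path 1. The same three atoms carry -0.67 e on O1 at the transition state of path 1, -0.03 e on C7 and -0.04 e on C6.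

Where along the way do the two saddle points lie? The transition state is early in both paths.

Now the heights. What follows is electronic energy at ωB97M-V/def2-TZVP on geometries from B3LYP-D3(BJ)/def2-SVP in the gas phase wherever nothing else is named, with each barrier counted from the separated molecules. From path 2 to path 1 the barrier in electronic energy above the separated molecules at ωB97M-V/def2-TZVP//B3LYP-D3(BJ)/def2-SVP in the gas phase goes up by 4.7 kcal/mol, from 14.4 kcal/mol to 19.1 kcal/mol. With that gap, path 2 is favoured over path 1, of the paths computed.

Where do the two transition states differ? The two paths are about the same in the mean share of their change in bond order that the two forming bonds have made, the charge on C9 and the synchronicity, all at the transition state. Set side by side, the charge on O1 at the transition state of path 2, -0.70 e, is more negative than that at the transition state of path 1, -0.67 e.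

The products are `CC1=C(C(F)(F)F)[C@@H](c2ccc(Cl)cc2)SO1` on path 2 and `CC1=C(C(F)(F)F)OS[C@@H]1c1ccc(Cl)cc1` on path 1. How do the two ends of the paths stand? The reaction energy in electronic energy between the separate, relaxed molecules of the two sides at ωB97M-V/def2-TZVP//B3LYP-D3(BJ)/def2-SVP in the gas phase on path 2, -57.7 kcal/mol, is lower than that on path 1, -51.1 kcal/mol.

Finally, the barrier in electronic energy above the separated molecules at B3LYP-D3(BJ)/def2-SVP in the gas phase on path 1, 9.7 kcal/mol, is higher than that on path 2, 4.8 kcal/mol.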